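`C[Si:7](C)(C)[C:1](c1ccc(F)cc1)=[O:5]`

Start with what sits on the carbon that matters. C1 carries a para-fluorophenyl ring, a double bond to O5 and a trimethylsilyl group joined through Si7. O5 has no other neighbour on the left side of the drawing. The step as drawn is `C[Si:7](C)(C)[C:1](c1ccc(F)cc1)=[O:5]>>C[Si:7](C)(C)[O:5][C:1]c1ccc(F)cc1`.

As drawn, from left to right, this step is a 1,2-shift of silicon from carbon to oxygen in an acylsilane.

Reading the two sides against each other, Si7-O5 forms and Si7-C1 breaks in the same step. C1-O5 drops to a single bond, and C1 is left with two neighbours, the ring and O5, as a divalent carbon.

The forecaster reasoned that both changing bonds belonged to one arrangement of silicon, carbon and oxygen, so the path should run in one stage through a single transition state. It pictured Si7 bridging C1 and O5 at that point. The forecaster reasoned that giving up the carbonyl double bond for a divalent carbon would leave the product above the reactant. The forecaster concluded that the transition state would look like the product side and would therefore be late. The forecaster argued that the barrier would exceed the reaction energy and include an extra cost for the tight bridge. The forecaster pictured the leaving bond and the forming bond moving in a coupled way, and it judged the two changes to be simultaneous.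

Now to the calculation. For the energies, what follows is electronic energy at B3LYP-D3(BJ)/def2-SVP in the gas phase wherever nothing else is named, with each barrier counted from the minimum at the reactant end of the path. For the bonds, by bond order is meant the Wiberg bond order in the IAO basis.

Where along the way does the transition state lie? The transition state comes at 33% of the stretch of the path in which the bonds change. The blind forecast that the transition state would be late does not hold: the two forming and breaking bonds have made 51% of their change in bond order at the transition state, on average: by that measure (under 40% early, over 60% late) it is central; where it lies on the way, in per cent of the stretch, is another measure.

How high is the pass? The calculation arrives at a barrier of 28.1 kcal/mol in electronic energy above the minimum at the reactant end of the path at ωB97M-V/def2-TZVP//B3LYP-D3(BJ)/def2-SVP in the gas phase. Beside it stands a barrier of 34.9 kcal/mol in electronic energy above the minimum at the reactant end of the path at B3LYP-D3(BJ)/def2-SVP in the gas phase. The blind forecast of 30.0 kcal/mol for the barrier in electronic energy above the minimum at the reactant end of the path at B3LYP-D3(BJ)/def2-SVP in the gas phase was 4.9 kcal/mol too low.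

Do the two bonds change together or one after the other? The blind forecast that the two bonds would change together along the path has the numbers leaning against it: they put Si7-O5 ahead of Si7-C1, though not by enough on every measure for a firm call. Taking each bond on its own, Si7-O5 is half changed at 28% of the stretch of the path in which the bonds change, and Si7-C1 is half changed at 38% of that stretch.

Now look at Si7 and the two bonds it shares with O5 and C1. 49% into the stretch of the path in which the bonds change, the electronic energy at B3LYP-D3(BJ)/def2-SVP in the gas phase stands at 34.1 kcal/mol above the minimum at the reactant end of the path; Si7-O5 is 1.80 Å long (bond order 0.51), Si7-C1 is 2.16 Å long (0.32).

Then comes a second look at Si7-C1. 98% into that stretch the energy stands at 29.6 kcal/mol; Si7-O5 is 1.76 Å long (bond order 0.62), Si7-C1 is 2.46 Å long (0.09).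

For the step from end to end, the calculation finds a reaction energy in electronic energy between the minima at the two ends of the path at B3LYP-D3(BJ)/def2-SVP in the gas phase that comes to 27.7 kcal/mol.

And what shape does the path have as a whole? The blind forecast that the path would run in one stage does not hold: the path runs in two stages through a single transition state, with no minimum between them.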